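Student: When somebody quotes a barrier for this isopropyl shift, how far does the number depend on the level at which it was evaluated?

Start with the structures, and let the energies wait. The reactant is `C[CH:5](C)[N:4]([NH-:9])[CH:3]=[NH2+]`. N4 sits in the middle and carries three neighbours: the isopropyl carbon C5, which bears two methyl groups; the nitrogen N9, drawn with one hydrogen and a negative formal charge; and the carbon C3, drawn with one hydrogen and a double bond to a terminal nitrogen that carries two hydrogens and the positive formal charge. The molecule as a whole is neutral, with the two formal charges placed on either side of N4.

Now the product, `[H]/[N:9]=[N:4]\[CH:3](N)[CH:5](C)C`. C5 has left N4 and is attached to C3. Read bond by bond, C5-N4 breaks and C3-C5 forms. The isopropyl group has moved from one atom to its direct neighbour. In the drawing, N4-N9 rises to a double bond. The terminal nitrogen on C3 is now a plain amino group joined by a single bond, and the formal charges are gone. C3 ends with four single bonds: to N4, to C5, to the amino nitrogen and to its hydrogen.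

At the saddle point the migrating carbon has to be in touch with both its old and its new partner. C3, N4 and C5 form a three-membered ring of reacting atoms there, and N9 lies outside that ring, attached through N4-N9.

What remains open are two questions. How high is the climb for a carbon group sliding across one bond? And how does the answer read at each level applied to the same stationary points? One convention comes before any energy: the level is B3LYP-D3(BJ)/def2-SVP in the gas phase and the energies are given in electronic energy, unless something else is named; a barrier is counted from the minimum at the reactant end of the path.

The reactant-side minimum, the saddle point and the product-side minimum were all optimised at that level, and every other level is a single point on those structures. For the barrier, keeping the structures of the saddle point and of the minima on both sides as B3LYP-D3(BJ)/def2-SVP gave them, the barrier in electronic energy above the minimum at the reactant end of the path in the gas phase is 41.9 kcal/mol at B3LYP-D3(BJ)/def2-SVP, 42.6 kcal/mol at B3LYP/def2-SVP, 48.7 kcal/mol at M06-2X/def2-TZVP and 47.9 kcal/mol at ωB97M-V/def2-TZVP.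

Take the levels one after another, starting with what the dispersion term does: at B3LYP-D3(BJ)/def2-SVP, in electronic energy, the D3(BJ) dispersion term moves the barrier, counted from the minimum at the reactant end of the path, by 0.7 kcal/mol, which counts as about the same. Next comes the level with the larger basis set named third above: set against B3LYP-D3(BJ)/def2-SVP, M06-2X/def2-TZVP//B3LYP-D3(BJ)/def2-SVP raises the barrier, counted from the minimum at the reactant end of the path, by 6.9 kcal/mol, both in electronic energy in the gas phase. For the remaining level, set against B3LYP-D3(BJ)/def2-SVP, ωB97M-V/def2-TZVP//B3LYP-D3(BJ)/def2-SVP raises the barrier, counted from the minimum at the reactant end of the path, by 6.1 kcal/mol, both in electronic energy in the gas phase.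

The other end of the path can be asked about in the same order. At the geometry's own level the calculation finds a reaction energy of -10.7 kcal/mol in electronic energy between the minima at the two ends of the path at B3LYP-D3(BJ)/def2-SVP in the gas phase. With the dispersion term left out, the result is a reaction energy of -9.9 kcal/mol in electronic energy between the minima at the two ends of the path at B3LYP/def2-SVP//B3LYP-D3(BJ)/def2-SVP in the gas phase. The third level yields a reaction energy of -12.6 kcal/mol in electronic energy between the minima at the two ends of the path at M06-2X/def2-TZVP//B3LYP-D3(BJ)/def2-SVP in the gas phase. The fourth returns a reaction energy of -15.0 kcal/mol in electronic energy between the minima at the two ends of the path at ωB97M-V/def2-TZVP//B3LYP-D3(BJ)/def2-SVP in the gas phase.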